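`C[Si](C)(C)[N:3]=[N+:5]=[N-:1].C1[CH:7]=[CH:9]1`

Two bonds have to be made, N3-C7 and N1-C9. Nothing is broken outright as the structures are drawn; three further bonds, N3-N5, N5-N1 and C7-C9, are touched by the change, and of these C7-C9 drops to a single bond.

The partners are the silyl azide `C[Si](C)(C)[N:3]=[N+:5]=[N-:1]` and the three-membered ring alkene `C1[CH:7]=[CH:9]1`. In the azide, N3 carries the trimethylsilyl group, N5 is the middle nitrogen with the formal positive charge, and N1 is the terminal nitrogen with the formal negative charge. In the alkene, C7 and C9 are the two doubly bonded carbons, bridged by one methylene group.

What does the product look like? It is `C[Si](C)(C)[N:3]1[N:5]=[N:1][C@@H:9]2C[C@H:7]12`. N3, N5, N1, C9 and C7 now make up a five-membered ring, and this ring shares its carbon-carbon edge with the three-membered ring, which is kept. The silyl group remains on N3.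

Three things are open. Do the two new bonds change jointly, or one and then the other? Where on the path does the transition state lie? How high is the barrier?

A word on conventions is needed ahead of any number: the bond orders are of Wiberg's kind, in the IAO basis and the charges are IAO charges. As for the energies, what follows is electronic energy at B3LYP-D3(BJ)/def2-SVP in the gas phase wherever nothing else is named, with each barrier counted from the complex of the two partners.

Where do the two ends of the azide stand relative to the two alkene carbons at the reactant end of the path? In the calculation, at 1% of the stretch of the path in which the bonds change the electronic energy at B3LYP-D3(BJ)/def2-SVP in the gas phase is 7.8 kcal/mol above the complex of the two partners, with N3-C7 at 2.50 Å (bond order 0.07), N1-C9 at 2.59 Å (0.06).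

The next thing to look at is the top of the climb, and where it falls within the stretch. The computed path shows that the transition state lies at 34% of the stretch of the path in which the bonds change. The reacting atoms form a ring of five atoms there.

How high is that top? The path's own level yields a barrier in electronic energy above the complex of the two partners at B3LYP-D3(BJ)/def2-SVP in the gas phase that comes to 15.9 kcal/mol. A single-point energy on the same geometry gives a barrier in electronic energy above the complex of the two partners at ωB97M-V/def2-TZVP//B3LYP-D3(BJ)/def2-SVP in the gas phase that comes to 19.5 kcal/mol.

Beyond the top, what to watch is the pair of nitrogen-carbon distances and the energy on the product side. Here at 76% of the stretch of the path in which the bonds change the electronic energy at B3LYP-D3(BJ)/def2-SVP in the gas phase is 11.6 kcal/mol below the complex of the two partners, with N3-C7 at 1.73 Å (bond order 0.82), N1-C9 at 1.77 Å (0.82).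

There remains the question of sequence between the two new bonds. One end of the azide bears the silyl group and the other end bears nothing, while the two alkene carbons are alike as drawn; does this difference show in the order of events? Followed over the whole stretch, along the path N3-C7 and N1-C9 change together.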